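`C[C:3](C[CH2:5][C:6](C)(O)[NH2:2])=[O:9]`

Let us take our time and begin with the groups as drawn. C6 carries a methyl group, a hydroxyl group and the amino group with N2, and its fourth bond runs to the methylene carbon C5. One further methylene group links C5 to the ketone carbon C3. That carbon also bears a methyl group and the doubly bonded oxygen O9. The hydrogen we should keep an eye on is H2, which sits on N2. Written out with its labels, the step is `C[C:3](C[CH2:5][C:6](C)(O)[NH2:2])=[O:9]>>[H]/[N:2]=[C:6](\C)O.C[C:3]1([OH:9])C[CH2:5]1`.

Now we read the two sides against each other. On the left everything is one chain, and on the right there are two separate molecules. C6-C5 breaks and N2-H2 breaks. C5-C3 forms and O9-H2 forms. That makes two bonds formed and two broken. In addition, C6-N2 rises to a double bond and C3-O9 drops to a single bond. C6 keeps its methyl and hydroxyl groups and leaves as part of an imine. C3, C5 and the methylene carbon between them close a three-membered ring, with a hydroxyl group now on C3. If we trace H2, N2, C6, C5, C3 and O9 on the board, the reacting atoms form a ring of six atoms at the transition state.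

What would someone make of this from the structures alone? The forecaster reasoned that the barrier should lie above that of a simple proton relay, since the step would make a three-membered ring and cleave a strong carbon-carbon bond to a fully substituted carbon. The forecaster thought the hydrogen transfer from nitrogen to oxygen would be the cheapest motion. It reasoned that the lone pair on N2 would push into C6 as H2 left, weakening C6-C5. The forecaster pictured the loosened C5 swinging toward C3 only after that, so N2-H2 should change before C5-C3. It expected a late transition state close to the product geometry, with C6-C5 largely broken and the new ring only forming at the end. The forecaster concluded that the path would run in two stages: first the proton shift and the carbon-carbon cleavage, then ring closure.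

With those expectations on the board, we turn to the calculation. What follows is electronic energy at B3LYP-D3(BJ)/def2-SVP in the gas phase wherever nothing else is named, with each barrier counted from the minimum at the reactant end of the path. By bond order is meant the Wiberg bond order in the IAO basis, by charge the IAO charge.

We walk along the path from the reactant end, and our eyes stay on the four bonds that form or break. Here is where they stand on the climb. At 1% of the stretch of the path in which the bonds change the electronic energy at B3LYP-D3(BJ)/def2-SVP in the gas phase is 12.9 kcal/mol above the minimum at the reactant end of the path, with C5-C3 at 2.45 Å (bond order 0.02), O9-H2 at 1.83 Å (0.06), C6-C5 at 1.71 Å (0.89), N2-H2 at 1.02 Å (0.85).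

Next we look for the top of the climb. Where on the stretch does it stand? The transition state comes at 60% of the stretch of the path in which the bonds change. And what does the molecule look like there? At 60% of the stretch of the path in which the bonds change the electronic energy at B3LYP-D3(BJ)/def2-SVP in the gas phase is 67.7 kcal/mol above the minimum at the reactant end of the path, with C5-C3 at 2.24 Å (bond order 0.32), O9-H2 at 1.19 Å (0.44), C6-C5 at 2.67 Å (0.16), N2-H2 at 1.31 Å (0.44). We compare the bonds with one another at this saddle point. At the transition state, C5-C3 is less advanced than C6-C5, and at the transition state, N2-H2 and O9-H2 are about equally far along. On the placement of the saddle point, the blind forecast that the transition state would be late does not hold: judged by how far the bond changes have come, the transition state is central.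

How high is that top? The calculation arrives at a barrier in electronic energy above the minimum at the reactant end of the path at B3LYP-D3(BJ)/def2-SVP in the gas phase that comes to 67.7 kcal/mol. Beside it stands a barrier in electronic energy above the minimum at the reactant end of the path at ωB97M-V/def2-TZVP//B3LYP-D3(BJ)/def2-SVP in the gas phase that comes to 75.4 kcal/mol. The blind forecast of 55.0 kcal/mol for the barrier in electronic energy above the minimum at the reactant end of the path at B3LYP-D3(BJ)/def2-SVP in the gas phase lies 12.7 kcal/mol under the calculated value.

Do the bonds change together or one after the other? Along the path C5-C3 lags behind C6-C5, and along the path N2-H2 and O9-H2 change together. We can mark each bond on the path by its midpoint. C6-C5 is half changed at 42% of the stretch of the path in which the bonds change, and C5-C3 is half changed at 68% of that stretch. For the two bonds to H2, N2-H2 is half changed at 58% of that stretch, and O9-H2 is half changed at 59% of that stretch. Turning to the sequence, the blind forecast that N2-H2 would change before C5-C3 along the path has the numbers leaning in its favour: they put N2-H2 ahead, though not by enough on every measure for a firm call. The forecast that the path would run in two stages does not hold: along the path the bonds change in one stage.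

Now we go to the other side of the saddle point and read the same four bonds once more. At 98% of the stretch of the path in which the bonds change the electronic energy at B3LYP-D3(BJ)/def2-SVP in the gas phase is 42.3 kcal/mol above the minimum at the reactant end of the path, with C5-C3 at 1.73 Å (bond order 0.84), O9-H2 at 0.99 Å (0.73), C6-C5 at 3.01 Å (0.00), N2-H2 at 1.70 Å (0.15). At 98% of that stretch the path is not yet at its end: the energy there lies 16.2 kcal/mol above the minimum at the product end of the path. The calculation closes with a reaction energy in electronic energy between the minima at the two ends of the path at B3LYP-D3(BJ)/def2-SVP in the gas phase that comes to 26.1 kcal/mol.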